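`C[C:5]#[C:6][C@@H:2](C(F)F)[O:1][S:7]C`

The ring in which the bonds change at the saddle point holds five atoms, C5, C6, C2, O1 and S7, in the step `C[C:5]#[C:6][C@@H:2](C(F)F)[O:1][S:7]C>>C[C:5](=[C:6]=[CH:2]C(F)F)[S@@:7](C)=[O:1]`. As drawn, from left to right, this step is a [2,3]-sigmatropic rearrangement of a propargylic sulfenate to an allenyl sulfoxide.

In the reactant, S7 is bonded to O1 and to a methyl group, and O1 is bonded to C2. C2 bears the difluoromethyl group and is joined to C6, and C6 is triple-bonded to C5, which bears the other methyl group. Comparing the two sides as drawn, C5-S7 forms and C2-O1 breaks. C6-C2 rises to a double bond, O1-S7 gains double-bond character, and C5-C6, triple on the left, is drawn double on the right.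

The saddle point and the minima on both sides were optimised at B3LYP-D3(BJ)/def2-SVP, and every other level named here is a single point on those structures. What does the barrier come to at each level, what does the reaction energy come to, and by how much does each barrier differ from the one at the level of the geometry?

For the energies, here the level is B3LYP-D3(BJ)/def2-SVP in the gas phase, energies are told in electronic energy and a barrier is measured from the reactant at its lowest located minimum, save where something else is named. The optimised structures give the step a barrier that comes to 21.7 kcal/mol above the reactant at its lowest located minimum, in electronic energy at B3LYP-D3(BJ)/def2-SVP in the gas phase. The first single point brings a barrier that comes to 29.5 kcal/mol above the reactant at its lowest located minimum, in electronic energy at M06-2X/6-31G(d)//B3LYP-D3(BJ)/def2-SVP in the gas phase. Another basis set brings a barrier that comes to 25.1 kcal/mol above the reactant at its lowest located minimum, in electronic energy at M06-2X/def2-TZVP//B3LYP-D3(BJ)/def2-SVP in the gas phase. Two further functionals remain. The first of them yields a barrier that comes to 25.6 kcal/mol above the reactant at its lowest located minimum, in electronic energy at ωB97X-D/6-311+G(d,p)//B3LYP-D3(BJ)/def2-SVP in the gas phase. The second yields a barrier that comes to 17.0 kcal/mol above the reactant at its lowest located minimum, in electronic energy at PBE0-D3(BJ)/def2-TZVP//B3LYP-D3(BJ)/def2-SVP in the gas phase.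

Now the product is set beside the reactant, with the levels in the same sequence. The optimised minima give a reaction energy that comes to 6.9 kcal/mol between the reactant and the product, each at its lowest located minimum, in electronic energy at B3LYP-D3(BJ)/def2-SVP in the gas phase. Next comes a reaction energy that comes to 10.5 kcal/mol between the reactant and the product, each at its lowest located minimum, in electronic energy at M06-2X/6-31G(d)//B3LYP-D3(BJ)/def2-SVP in the gas phase. After it stands a reaction energy that comes to 1.0 kcal/mol between the reactant and the product, each at its lowest located minimum, in electronic energy at M06-2X/def2-TZVP//B3LYP-D3(BJ)/def2-SVP in the gas phase. Then there is a reaction energy that comes to 4.7 kcal/mol between the reactant and the product, each at its lowest located minimum, in electronic energy at ωB97X-D/6-311+G(d,p)//B3LYP-D3(BJ)/def2-SVP in the gas phase. The last entry is a reaction energy that comes to -6.9 kcal/mol between the reactant and the product, each at its lowest located minimum, in electronic energy at PBE0-D3(BJ)/def2-TZVP//B3LYP-D3(BJ)/def2-SVP in the gas phase.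

What separates each single point from the level of the geometry? For the first barrier, set against B3LYP-D3(BJ)/def2-SVP, M06-2X/6-31G(d)//B3LYP-D3(BJ)/def2-SVP raises the barrier, counted from the reactant at its lowest located minimum, by 7.8 kcal/mol; both barriers are in electronic energy in the gas phase. For the second, set against B3LYP-D3(BJ)/def2-SVP, M06-2X/def2-TZVP//B3LYP-D3(BJ)/def2-SVP raises the barrier, counted from the reactant at its lowest located minimum, by 3.4 kcal/mol; both barriers are in electronic energy in the gas phase. For the third, set against B3LYP-D3(BJ)/def2-SVP, ωB97X-D/6-311+G(d,p)//B3LYP-D3(BJ)/def2-SVP raises the barrier, counted from the reactant at its lowest located minimum, by 3.9 kcal/mol; both barriers are in electronic energy in the gas phase. For the fourth, set against B3LYP-D3(BJ)/def2-SVP, PBE0-D3(BJ)/def2-TZVP//B3LYP-D3(BJ)/def2-SVP lowers the barrier, counted from the reactant at its lowest located minimum, by 4.7 kcal/mol; both barriers are in electronic energy in the gas phase. By experiment this kind of rearrangement runs downhill, even where a calculation makes it uphill: in solution, propargylic sulfenates as a rule turn wholly into the allenyl sulfoxides.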